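`COC[C:4]1=[CH:8][CH2:6][N:3]=[N:5][C@H:2]1c1ccccc1`

Start with what sits around the two nitrogens. The ring as drawn has six members, two of them nitrogen atoms joined by a double bond. On one side, N5 is attached to C2, a ring carbon that carries the phenyl group and one hydrogen. On the other side, N3 is attached to C6, a plain methylene. The ring's carbon-carbon double bond lies between those two carbons and joins C4 to C8. C4 bears the methoxymethyl group and stands right beside C2, while C8 carries one hydrogen and stands right beside C6.

The Z-alkene path starts from `COC[C:4]1=[CH:8][CH2:6][N:3]=[N:5][C@H:2]1c1ccccc1` and the E-alkene path from `COC[C:4]1=[CH:8][CH2:6][N:3]=[N:5][C@@H:2]1c1ccccc1`. The two drawings differ only in the handedness at C2: they are mirror images, and either enantiomer can take either path.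

Both paths change the same bonds. C6-N3 breaks and C2-N5 breaks, and the two nitrogens leave as a free molecule. N5-N3 ends as a triple bond. C8-C4 drops to a single bond. C6-C8 rises to a double bond, and C4-C2 rises to a double bond. Neither the phenyl group nor the methoxymethyl group has a bond on this list. Written out, the Z-alkene path is `COC[C:4]1=[CH:8][CH2:6][N:3]=[N:5][C@H:2]1c1ccccc1>>COC/[C:4]([CH:8]=[CH2:6])=[CH:2]\c1ccccc1.[N:3]#[N:5]`, and the E-alkene path is `COC[C:4]1=[CH:8][CH2:6][N:3]=[N:5][C@@H:2]1c1ccccc1>>COC/[C:4]([CH:8]=[CH2:6])=[CH:2]/c1ccccc1.[N:3]#[N:5]`.

The fork lies in the name of the product. The new C4-C2 double bond comes out as Z in `C=C/C(=C/c1ccccc1)COC` and as E in `C=C/C(=C\c1ccccc1)COC`. That leaves three open questions. How high is the barrier on each path? How far have the breaking bonds come at each transition state, and do the two paths differ there? Do the two products differ in energy?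

Take the transition states. For these, charges are IAO charges and bond orders are Wiberg bond orders in the IAO basis, at B3LYP-D3(BJ)/def2-SVP. On the position along the path, the transition state is early in both paths.

Now the heights. A chemist planning to make either alkene asks for these straight away. For all the energies here, what follows is electronic energy at ωB97M-V/def2-TZVP on geometries from B3LYP-D3(BJ)/def2-SVP in the gas phase wherever nothing else is named, with each barrier counted from the reactant at its lowest located minimum. Setting the two paths side by side, from the E-alkene path to the Z-alkene path the barrier in electronic energy above the reactant at its lowest located minimum at ωB97M-V/def2-TZVP//B3LYP-D3(BJ)/def2-SVP in the gas phase goes down by 1.7 kcal/mol, from 13.3 kcal/mol to 11.6 kcal/mol. In the calculation, the Z-alkene path is favoured over the E-alkene path, of the paths computed.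

Where does that gap show up in the transition states? The natural places to look are the two breaking bonds, C6-N3 and C2-N5, and the charges on the four atoms they join. The two paths are about the same in the mean share of their change in bond order that the two breaking bonds have made, the charge on C6, the charge on C2, the charge on N5, the charge on N3 and the synchronicity, all at the transition state.

The products are the next place to check. The reaction energy in electronic energy between the separate, relaxed molecules of the two sides at ωB97M-V/def2-TZVP//B3LYP-D3(BJ)/def2-SVP in the gas phase on the E-alkene path, -37.1 kcal/mol, and that on the Z-alkene path, -36.4 kcal/mol, are about the same.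

Last, a look at the two barriers from the method that produced the geometries: the barrier in electronic energy above the reactant at its lowest located minimum at B3LYP-D3(BJ)/def2-SVP in the gas phase on the E-alkene path, 9.2 kcal/mol, is higher than that on the Z-alkene path, 7.7 kcal/mol.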